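At the reactant end of the path stand two separate molecules, with every bond still as drawn on the left of `CC(=O)[C:6](C)=[N+:7]=[N-:1].FC(F)[C:9]#[CH:8]>>CC(=O)[C@:6]1(C)[N:7]=[N:1][CH:8]=[C:9]1C(F)F`. As drawn, from left to right, this step is a 1,3-dipolar cycloaddition of a diazo compound to an alkyne. The diazo compound holds a chain of three atoms, C6, N7 and N1. C6 is double-bonded to N7, N7 carries the formal positive charge and is double-bonded to N1, and N1, the terminal atom, carries the formal negative charge and bears no other group. C6 bears a methyl group and an acetyl group, whose carbonyl carbon is the atom next to C6. In the alkyne, C9-C8 is drawn as a triple bond. C8 bears a hydrogen, and C9 bears a difluoromethyl group, whose carbon holds two fluorine atoms and one hydrogen.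

Now read across to the right of the arrow. Two bonds form, C6-C9 and N1-C8. The carbon that carries the methyl and acetyl groups joins the alkyne carbon that carries the difluoromethyl group, and the terminal nitrogen joins the alkyne carbon that carries the hydrogen. The product has a five-membered ring of C6, N7, N1, C8 and C9, and every atom of the two molecules is found in it. In that ring C6-N7 drops to a single bond and C9-C8 drops to a double bond. N7-N1 is drawn as a double bond on both sides of the arrow, and the drawing of the product carries no formal charges on N7 and N1. C6 has four single bonds, to N7, C9, the methyl group and the acetyl group, and the product is drawn with a defined configuration at this carbon. C9 keeps its difluoromethyl group and C8 its hydrogen. At the saddle point the reacting atoms form a ring of five atoms, and the carbonyl group on C6 is s-trans, with its oxygen on the side of its bond to C6 away from the double bond C6-N7.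

A bond's progress is the share made of its change in Wiberg bond order from end to end of the path; the energies, electronic, in the gas phase, at B3LYP-D3(BJ)/def2-SVP, count from the complex of the two partners. This step's barrier is 17.5 kcal/mol and its reaction energy -43.4 kcal/mol. At the saddle point C6-C9 measures 2.29 Å (bond order 0.27) and N1-C8 measures 2.20 Å (bond order 0.31). The 277 steps of its class, computed alike, have a median of 26% for how far the two forming bonds have come at the saddle point, and eight of ten lie between 23% and 29%; here it is 28% on the mean: this step lies at the upper edge of that span, within a point of its end. Cut in two at their median reaction energy, -44.4 kcal/mol, these steps part so: the more downhill half has its saddle points at a median of 25%, the other half at 28%: in this class the bonds have come less far at the saddle points of the more downhill steps; this step is of the less downhill half. Three classes computed alike, in the order of their median reaction energies, each with that median and with the median of how far the bonds have come at its saddle points: this step's class, 277 steps: -44.4 kcal/mol, 26%; a 1,3-dipolar cycloaddition of a diazo compound to an alkene, 680 steps: -23.1 kcal/mol, 34%; a 1,2-shift of silicon from carbon to oxygen in an acylsilane, 56 steps: +31.7 kcal/mol, 53%. Within 3 points of the median of this step's class: there lie eight of ten or more of its steps, and so much a next step of the class has to allow for; less far the more downhill that next step is. At the more reliable ωB97M-V/def2-TZVP the median reaction energy for the 1,3-dipolar cycloaddition of a diazo compound to an alkene would be about -31 kcal/mol in place of -23.1 kcal/mol.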